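Two reactions stand side by side, each joining a three-atom dipole to the alkene `[CH2:8]=[CH:2]C`. On the alkene, C2 bears a methyl group and C8 is a methylene end. The hydrogen member is drawn in full as `C[N+:1](=[CH2:9])[CH2-:3].C[CH:2]=[CH2:8]>>C[N:1]1[CH2:9][CH2:8][C@H:2](C)[CH2:3]1`. Its dipole, `C[N+:1](=[CH2:9])[CH2-:3]`, has a methyl group on the middle atom N1 and a methylene end on each side, C3 and C9. The dipole of the 4-fluorophenyl member, `C/[N+:1]([CH2-:3])=[CH:9]/c1ccc(F)cc1`, keeps the methyl group on N1 and the methylene end at C3, while C9 carries a 4-fluorophenyl ring in place of one hydrogen.

Which bonds must form? C9 joins C8 and C3 joins C2, so C9-C8 and C3-C2 are the two new bonds, and a ring of five atoms closes with N1 in it. C9-N1 and C8-C2 each drop to a single bond. The varied group therefore sits on an atom that gains a bond, with N1 between it and C3, the atom that gains the other one.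

How high is the barrier in each member, and how far has each new bond come at the transition state? What sits on the two ends of the dipole at that point?

The barrier comes first. The setting, unless another is named: electronic energy, ωB97M-V/def2-TZVP//B3LYP-D3(BJ)/def2-SVP, the gas phase, with a barrier measured from the separated molecules. In the calculation, going from the hydrogen member to the 4-fluorophenyl member raises the barrier in electronic energy above the separated molecules at ωB97M-V/def2-TZVP//B3LYP-D3(BJ)/def2-SVP in the gas phase by 2.2 kcal/mol, from 1.0 kcal/mol to 3.2 kcal/mol.

Now the transition states. Each is endo, with its reacting atoms forming a ring of five atoms. By bond order is meant the Wiberg bond order in the IAO basis, by charge the IAO charge, at B3LYP-D3(BJ)/def2-SVP. The bond to ask about is C9-C8, on the atom with the varied group, and beside it C3-C2. Bond by bond, at the transition state of the hydrogen member, C3-C2 and C9-C8 are about equally far along, and C3-C2 and C9-C8 are about equally far along at the transition state of the 4-fluorophenyl member. As for the place on the path, the transition state is early in both members. The two members are about the same in the mean share of their change in bond order that the two forming bonds have made, the charge on C8 and the charge on C2, all at the transition state.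

How evenly do the bonds change in each member? The synchronicity at the transition state of the 4-fluorophenyl member, 0.93, is smaller than that at the transition state of the hydrogen member, 0.99.

Where does the step end? Both members close to a ring with a methyl group on N1 and another on C2, and the 4-fluorophenyl member gives `C[C@H:2]1[CH2:8][C@H:9](c2ccc(F)cc2)[N:1](C)[CH2:3]1`, with its aryl ring on C9. As the calculation has it, The reaction energy in electronic energy between the separate, relaxed molecules of the two sides at ωB97M-V/def2-TZVP//B3LYP-D3(BJ)/def2-SVP in the gas phase for the hydrogen member, -73.4 kcal/mol, is lower than that for the 4-fluorophenyl member, -72.1 kcal/mol.

How do the two barriers stand at the level of the geometries? The barrier in electronic energy above the separated molecules at B3LYP-D3(BJ)/def2-SVP in the gas phase for the 4-fluorophenyl member, 0.9 kcal/mol, is higher than that for the hydrogen member, -2.1 kcal/mol.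

That leaves the two ends of the dipole. At the atom with the varied group, the charge on C9 at the transition state of the 4-fluorophenyl member, -0.13 e, is more positive than that at the transition state of the hydrogen member, -0.30 e. At the methylene end that both members share, the charge on C3 at the transition state of the 4-fluorophenyl member, -0.26 e, is more positive than that at the transition state of the hydrogen member, -0.30 e.

Does the charge on C3 go along with the barrier here?

In this pair the lower barrier in electronic energy above the separated molecules at ωB97M-V/def2-TZVP//B3LYP-D3(BJ)/def2-SVP in the gas phase goes with the more negative charge on C3 at the transition state.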